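`CO[C:5](=O)[C@:2]1(C)[CH:6]=[CH:3][CH:4]=[C:9]1C(F)(F)F>>CO[C:5](=O)[C@:9]1(C(F)(F)F)[C:2](C)=[CH:6][CH:3]=[CH:4]1`

`CO[C:5](=O)[C@:2]1(C)[CH:6]=[CH:3][CH:4]=[C:9]1OC(C)C>>CO[C:5](=O)[C@:9]1(OC(C)C)[C:2](C)=[CH:6][CH:3]=[CH:4]1`

The pair shown is made of two reactions of a single class: from left to right as drawn, a [1,5]-sigmatropic shift of an acyl group around a cyclopentadiene ring each time.

A single group differs between the two reactions: the trifluoromethyl member bears a trifluoromethyl group on C9 where the isopropoxy member bears an isopropoxy group, attached through its oxygen. On the left-hand side of each reaction stands a five-membered carbon ring of C2, C6, C3, C4 and C9, with double bonds at C3-C6 and C9-C4. C2 is its saturated ring atom and carries a methyl group and the ester group, whose carbonyl carbon is C5. On the right-hand side stands an isomer of that molecule, with the ester group on C9 and the methyl group as the one substituent on C2. In both members the right-hand side has the bond C5-C9, which the left-hand side lacks, and C5-C2 is gone. In the ring, C2-C6 and C4-C3 each rise to a double bond, while C9-C4 and C3-C6 each drop to a single bond. The changed group stands on C9 on both sides, an atom whose bonds change. On the left-hand side C9 is the ring carbon next to C2, double-bonded to C4; on the right-hand side it is the saturated ring carbon that holds the ester group as well.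

Neither the level nor the medium changes: each number is a reaction energy at B3LYP-D3(BJ)/def2-SVP in the gas phase; the structures of reactants and products were optimised once, at B3LYP-D3(BJ)/def2-SVP, and their harmonic frequencies come from that level too; either member's reaction energy is a difference between the reactant and the product, each at its lowest located minimum: right-hand side less left-hand side; which member has the lower, that is the more negative, reaction energy is said only for differences above 1.0 kcal/mol; in the zero-point-corrected energy each molecule's electronic energy is raised by the zero-point energy of its harmonic vibrations.

In electronic energy the reaction energy of the trifluoromethyl member is 1.1 kcal/mol and that of the isopropoxy member 8.4 kcal/mol; the difference comes to 7.3 kcal/mol, and the lower value belongs to the trifluoromethyl member.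

The trifluoromethyl member has a reaction energy of 0.9 kcal/mol in the zero-point-corrected energy, the isopropoxy member one of 7.9 kcal/mol; the two differ by 7.0 kcal/mol, with the trifluoromethyl member the lower.

The difference, the isopropoxy member's reaction energy less the trifluoromethyl member's, is what a formal exchange would cost or give: the isopropoxy member's reaction forwards together with the trifluoromethyl member's backwards.

The trifluoromethyl member's reaction energy shifts by -0.2 kcal/mol between electronic energy and the zero-point-corrected energy; the isopropoxy member's shifts by -0.5 kcal/mol; that takes the difference from +7.3 kcal/mol to +7.0 kcal/mol: a change of 0.3 kcal/mol.

The count for this class covers 126 pairs built from 121 reactions: the median sizes are 0.2 kcal/mol for the shift of a reaction energy and 0.1 kcal/mol for the change of a difference; in eight pairs out of ten the change stays at 0.2 kcal/mol or less; 60 pairs can be ranked in electronic energy, and in the zero-point-corrected energy the ranking is unchanged in 56, reversed in none and lost, as too close, in 4; this pair is part of that count.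

For one more pair from the class, no correction is applied: the difference in electronic energy is taken over in the zero-point-corrected energy, and eight times out of ten that misses by 0.2 kcal/mol or less; of the 60 ranked pairs the ranking survives in 56; for a single reaction energy the median shift is 0.2 kcal/mol, two times the difference's 0.1 kcal/mol or more; whether the harmonic treatment is right in itself, these counts do not say.

For this pair the rule is off by 0.3 kcal/mol, a miss outside the 0.2 kcal/mol that covers eight pairs in ten; in electronic energy as in the zero-point-corrected energy, the lower reaction energy belongs to the trifluoromethyl member.

How often such an estimate holds was counted on some computed cases of the class; for further cases it may hold less often.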